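Which bonds have to be made and broken in `CC(C)C[C@@H:4]1[CH:2]=[CH:1][S:3]1>>CC(C)C/[CH:4]=[CH:2]/[CH:1]=[S:3]`?

As drawn, from left to right, this step is a four-electron ring opening of a 2H-thiete.

S3-C4 breaks, and no new bond joins two atoms that were apart. Along the remaining chain, S3-C1 rises to a double bond, C1-C2 drops to a single bond and C2-C4 rises to a double bond.

What does the reactant look like as drawn? It is a four-membered ring of S3, C1, C2 and C4, with a double bond between C1 and C2 and sulfur bridging C1 and C4.

What sits at the reacting atoms? C1 and C2 carry one hydrogen each; C4 carries one hydrogen and an isobutyl group and is a stereocentre as drawn.

What is new in the product? It is an open chain. S3 now has one neighbour, C1, at a thioaldehyde end, and C4 has ceased to be a stereocentre: it is an alkene carbon, and the alkene is drawn E.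

The two barriers told here count from the reactant at its lowest located minimum; in this class one molecule passes through the saddle point; all at B3LYP-D3(BJ)/def2-SVP, geometries and harmonic frequencies too, as an ideal gas at 298.15 K and 1 atm. The Gibbs free energy of activation is the electronic barrier plus the changes in zero-point energy and thermal enthalpy, plus the entropy term, which is minus the temperature times the change in entropy. In free energy the barrier of this step reads 18.8 kcal/mol, in electronic energy 20.8 kcal/mol: they differ by the correction, -2.0 kcal/mol. One molecule keeps its translation and nearly all its rotation: the entropy term alone comes to -0.5 kcal/mol. 106 of this class's steps give a median correction of -1.2 kcal/mol; their middle four fifths span -1.9 kcal/mol to -0.5 kcal/mol; the step told here lies under that range. On a further step of the class take 1.2 kcal/mol off the electronic barrier and keep a margin of 0.7 kcal/mol: that held in at least four of five counted steps. 20.8 kcal/mol less 1.2 kcal/mol leaves 19.6 kcal/mol; computed: 18.8 kcal/mol; the gap, 0.8 kcal/mol, lies outside the margin.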